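`C[C:6](C)=[S+:2][O-:3].c1cc([C:8]#[CH:5])co1`

Five atoms make up the ring in which the bonds change, C6, S2, O3, C5 and C8, and they come from the two molecules of this reaction: `C[C:6](C)=[S+:2][O-:3].c1cc([C:8]#[CH:5])co1>>C[C:6]1(C)[S:2][O:3][CH:5]=[C:8]1c1ccoc1`.

The step drawn here, read from left to right, is a 1,3-dipolar cycloaddition of a sulfine (a thiocarbonyl oxide) to an alkyne.

On the left stand two separate molecules. The sulfine is a three-atom chain of C6, S2 and O3, drawn with a double bond C6-S2, a formal plus charge on S2 and a formal minus charge on O3. Two methyl groups sit on C6, the carbon end of that chain, and O3 is its other end. The second molecule is a terminal alkyne with a triple bond C8-C5. C5 carries the hydrogen, and C8 carries a furan ring, attached through a ring carbon that is not next to the ring oxygen. On the right stands one neutral molecule, a five-membered ring with sulfur and oxygen as neighbours and a carbon-carbon double bond in it. Two bonds form and none breaks. C6-C8 is a new bond, joining the methyl-bearing carbon of the sulfine to the furan-bearing carbon of the alkyne. O3-C5 is the other new bond, joining the oxygen to the alkyne carbon with the hydrogen. C6-S2 drops to a single bond, and C8-C5 drops from a triple to a double bond. The formal charges on S2 and O3 are gone on the product side.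

Both reaction energies are differences between the separate, relaxed molecules of the two sides, product side less reactant side; throughout this class two molecules become one; everything here is at B3LYP-D3(BJ)/def2-SVP in the gas phase, the geometries and harmonic frequencies too; each species counts as an ideal gas at 1 atm, 298.15 K. This step's reaction energy: -57.3 kcal/mol in electronic energy, -40.3 kcal/mol in free energy; the correction is +17.0 kcal/mol. The entropy term alone comes to +13.6 kcal/mol: the product is one molecule where two moved and turned freely, and that motion is now vibration; the remaining +3.4 kcal/mol of the correction comes from zero-point energy and thermal enthalpy. Over 22,021 computed steps of every class in which two molecules become one (up to 28 non-hydrogen atoms), the middle one of the corrections is +18.1 kcal/mol; four in five stay between +16.1 kcal/mol and +19.7 kcal/mol; for a step whose class is not counted, that gives: electronic reaction energy plus 18.1 kcal/mol, margin 2.0 kcal/mol. That count is mostly of cycloadditions, though, and a whole class of any kind can lie outside its margin, often at about 15 kcal/mol. Set apart as this class, 679 counted steps show a median correction of +17.8 kcal/mol, with +16.3 kcal/mol to +19.2 kcal/mol for four in five; this step lies inside that range. Knowing the class sharpens the estimate: add 17.8 kcal/mol to the electronic reaction energy of a further step to reach the one in free energy, margin 1.5 kcal/mol, that range's farthest reach from its median; both margins are on the correction between the two kinds of energy, neither on the level's own error. Worked on this step, the rule by the count of molecules gives -39.2 kcal/mol; computed: -40.3 kcal/mol; 1.1 kcal/mol apart, inside the count's margin of 2.0 kcal/mol. With the class known, -57.3 kcal/mol plus 17.8 kcal/mol comes to -39.5 kcal/mol, which leaves 0.8 kcal/mol to the computed -40.3 kcal/mol, inside the class's margin of 1.5 kcal/mol; the nearer estimate is the class's. The def2-SVP basis is too small for the bonds of oxidised sulfur. This step's electronic reaction energy is better taken from ωB97M-V/def2-TZVP, which on the same geometries gives -45.7 kcal/mol.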